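`N#CC[C@:3]1(c2ccccc2)[CH2:4][C:5](=O)[O:9]1`

Bonds to keep track of: C4-C5, C3-O9, C3-C4 and C5-O9, all four in `N#CC[C@:3]1(c2ccccc2)[CH2:4][C:5](=O)[O:9]1>>N#CC[C:3](c1ccccc1)=[CH2:4].O=[C:5]=[O:9]`. As drawn, from left to right, this step is a loss of carbon dioxide from a beta-lactone ([2+2] cycloreversion to an alkene).

The reactant `N#CC[C@:3]1(c2ccccc2)[CH2:4][C:5](=O)[O:9]1` is a single neutral molecule built on a four-membered ring. Going round that ring: C3, C4, C5, O9, and back to C3. C3 carries no hydrogen: it bears the phenyl group, a cyanomethyl side chain, C4 and O9, and it is the one stereocentre in the molecule. C4 is a methylene between C3 and C5, with two hydrogens. C5 is the carbonyl carbon of the ring ester, bonded to C4, to O9, and by a double bond to an oxygen outside the ring. O9 is the ring oxygen, singly bonded to C5 and to C3.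

Now the changes. C4-C5 breaks and C3-O9 breaks; these two ring bonds share no atom. The other two ring bonds stay in place: C3-C4 rises to a double bond, and C5-O9 rises to a double bond. No bond forms between atoms that were unbonded, and every hydrogen stays on its carbon. The phenyl ring, the cyano group and the methylene of the side chain stand outside all of this: their bonds are the same on both sides of the arrow.

One molecule gives two. In `[CH2:4]=[C:3](CC#N)c1ccccc1` the new double bond is C3-C4, with C4 a terminal methylene and C3 bearing the phenyl group and the side chain; in `O=[C:5]=[O:9]`, carbon dioxide, C5 has double bonds to O9 and to the former carbonyl oxygen, and the drawn stereocentre at C3 is gone.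

Counted from the reactant at its lowest located minimum; in this class one molecule passes through the saddle point; all at B3LYP-D3(BJ)/def2-SVP in the gas phase, the geometries and harmonic frequencies too. Vibrations keep half a quantum each even at absolute zero: the zero-point energy; its change on the way to the saddle point goes into the barrier. In electronic energy 33.1 kcal/mol, with zero-point energy 31.1 kcal/mol: this reaction's correction comes to -2.0 kcal/mol. Four in five of 170 counted reactions of the class show a correction from -2.8 kcal/mol to -2.0 kcal/mol, median -2.4 kcal/mol. Among these reactions a correction of -2.4 kcal/mol brought the electronic barrier to the one with zero-point energy, within a margin of 0.4 kcal/mol, in at least four cases in five. 33.1 kcal/mol less 2.4 kcal/mol leaves 30.7 kcal/mol; computed: 31.1 kcal/mol; the gap, 0.4 kcal/mol, lies inside the margin. B3LYP-D3(BJ)/def2-SVP puts this step's electronic barrier too low: on the same geometries ωB97M-V/def2-TZVP gives 40.3 kcal/mol.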